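A: The forecaster saw the structures, the bonds that change, the level and the medium, and it saw no number of the calculation. This is the reaction it had before it: `[H]/N=C(/C)[C:2](=O)[C:7](=[O:9])[NH:8]C>>[O+:9]#[C-:7].[H]/N=C(/C)[C:2](=O)[NH:8]C`.

B: What can anyone read off that drawing?

A: C2 carries a doubly bonded oxygen and is joined to C7. C7 carries O9 and N8, and N8 bears a hydrogen and a methyl group. On the other side, C2 is joined to the carbon of the imine, which carries a methyl group. Across the arrow, one bond forms and two break: N8-C2 is the new bond, while C2-C7 and N8-C7 are lost. C7 and O9 leave as `[C-]#[O+]`, and the rest of the molecule is `[H]/N=C(/C)[C:2](=O)[NH:8]C`, in which N8 sits on C2.

B: How did the forecaster picture that motion?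

A: The forecaster pictured N8 bridging C2 and C7 at the transition state. It reasoned that the lone pair on N8 would push onto C2 and build the new bond.

B: And what would that cost?

A: The forecaster argued that the motion would be costly because an amide carbon-nitrogen bond and a carbon-carbon bond would both have to loosen through a three-membered arrangement. It reasoned that the leaving fragment would become stable carbon monoxide only once the motion had gone some way. It guessed a single figure for the barrier on those lines.

B: Did it commit itself on the lengths as well?

A: The forecaster expected N8-C2 to be still long at the transition state. It expected N8-C7 to be stretched only moderately from an amide length.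

B: And the position of the transition state along the path?

A: The forecaster reasoned that the breaking bond would have stretched less than the new one had formed. It expected the carbon monoxide character on C7 and O9 to be only partly developed. It concluded that the transition state would be central.

B: Now the calculation. How high is the climb?

A: What follows is electronic energy at ωB97M-V/def2-TZVP on geometries from B3LYP-D3(BJ)/def2-SVP in the gas phase wherever nothing else is named, with each barrier counted from the minimum at the reactant end of the path. With the saddle point and the minima on both sides kept as optimised at B3LYP-D3(BJ)/def2-SVP, the barrier in electronic energy above the minimum at the reactant end of the path in the gas phase comes to 68.8 kcal/mol at B3LYP-D3(BJ)/def2-SVP, 66.7 kcal/mol at M06-2X/def2-TZVP and 66.4 kcal/mol at ωB97M-V/def2-TZVP. The blind forecast of 52.0 kcal/mol for the barrier in electronic energy above the minimum at the reactant end of the path at ωB97M-V/def2-TZVP//B3LYP-D3(BJ)/def2-SVP in the gas phase came out 14.4 kcal/mol too low.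

B: And the two ends of the path, set against each other?

A: The step carries a reaction energy of 5.0 kcal/mol in electronic energy between the minima at the two ends of the path at ωB97M-V/def2-TZVP//B3LYP-D3(BJ)/def2-SVP in the gas phase.

B: What marks the saddle point itself?

A: It has a single imaginary frequency of 423i cm-1.

B: Take the new bond, N8-C2.

A: The path ends with N8-C2 at 1.36 Å at the product end of the path, and it passes through N8-C2 at 1.62 Å at the transition state. The forecast of 1.95 Å for N8-C2 came out 0.33 Å too long.

B: Then the other arm of the bridge, N8-C7.

A: The path opens with N8-C7 at 1.35 Å at the reactant end of the path, and the saddle point has N8-C7 at 1.82 Å at the transition state. On this arm, the forecast of 1.62 Å for N8-C7 came out 0.20 Å too short.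

B: What of C2-C7, the carbon-carbon bond that is lost?

A: The calculation gives C2-C7 at 1.55 Å at the reactant end of the path and C2-C7 at 1.55 Å at the transition state.

B: Next, the bonding at the saddle point.

A: By bond order is meant the Wiberg bond order in the IAO basis, by charge the IAO charge, at B3LYP-D3(BJ)/def2-SVP. The structure carries N8-C2 with a bond order of 0.68 at the transition state, C2-C7 with a bond order of 0.81 and N8-C7 with a bond order of 0.50. Beside these stands C7-O9 with a bond order of 2.15.

B: Which atoms move in the mode that crosses the barrier?

A: N8-C7 makes up 59% of the stretching of the three forming and breaking bonds in the imaginary mode, and N8-C2 makes up 25% of the stretching of the three forming and breaking bonds in the imaginary mode. For the carbon-carbon bond, C2-C7 makes up 16% of the stretching of the three forming and breaking bonds in the imaginary mode.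

B: How far has each bond come?

A: N8-C7 stands at 60% of its change in bond order at the transition state, and N8-C2 stands at 55% of its change in bond order. C2-C7 stands at 11% of its change in bond order. On average the three forming and breaking bonds stand at 42% of their change in bond order, and the step has a synchronicity of 0.63 at the transition state.

B: And the position along the path?

A: The blind forecast that the transition state would be central holds: the transition state is central.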